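`O=[C:5]([N:1]=[N+:2]=[N-:9])[C:8]1(C2OCCO2)CCC1>>[N:9]#[N:2].O=[C:5]=[N:1][C:8]1(C2OCCO2)CCC1`

`O=[C:5]([N:1]=[N+:2]=[N-:9])[C:8]1(c2ncco2)CCC1>>[N:9]#[N:2].O=[C:5]=[N:1][C:8]1(c2ncco2)CCC1`

The pair shown is made of two reactions of a single class: from left to right as drawn, a Curtius rearrangement each time.

The single change between the two structures is the group on C8. In the 1,3-dioxolan-2-yl member it is a saturated five-membered ring with two oxygens, joined to C8 through the ring carbon between those oxygens. In the oxazol-2-yl member it is an oxazole ring, joined to C8 through the ring carbon between the ring nitrogen and the ring oxygen.

The left-hand side of each reaction is one molecule, an acyl azide: C8 carries the carbonyl carbon C5, and C5 carries the azide chain N1, N2, N9. The right-hand side is two molecules: dinitrogen, made of N9 and N2, and an isocyanate, with N1 on C8 and C5 double-bonded to both N1 and its oxygen.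

In both members, C8-N1 is the new bond. C8-C5 is lost, and N1-N2 is lost. C5-N1 rises to a double bond. N2-N9 is drawn double on the left-hand side and triple on the right-hand side.

On both sides, the changed group sits directly on C8, an atom whose bonds change. C5 on the left-hand side and N1 on the right-hand side lie next to C8, one atom further off from the group.

The reaction energies compared come from the single level B3LYP-D3(BJ)/def2-SVP, for the gas phase; both reaction energies are defined alike: the difference between the separate, relaxed molecules of the two sides, with the left-hand side subtracted; a difference of 1.0 kcal/mol or less is too close to call; above that, the lower reaction energy is the more negative or less positive one; reactants and products keep the structures optimised at B3LYP-D3(BJ)/def2-SVP, where their harmonic frequencies are computed as well; in the free energies the temperature is 298.15 K and each molecule is an ideal gas at 1 atm; one molecule ends as two in both reactions: translation and rotation are gained at the cost of vibration, a gain of entropy that the free energy counts and the electronic energy does not.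

The 1,3-dioxolan-2-yl member's reaction energy in electronic energy amounts to -48.7 kcal/mol, the oxazol-2-yl member's to -44.5 kcal/mol, so that the 1,3-dioxolan-2-yl member lies 4.2 kcal/mol lower.

The reaction energies in free energy are -61.1 kcal/mol (the 1,3-dioxolan-2-yl member) and -57.2 kcal/mol (the oxazol-2-yl member); the two differ by 3.9 kcal/mol, with the 1,3-dioxolan-2-yl member the lower.

The difference, the oxazol-2-yl member's reaction energy less the 1,3-dioxolan-2-yl member's, is itself a reaction energy: that of a formal exchange, the oxazol-2-yl member's reaction run forwards and the 1,3-dioxolan-2-yl member's run backwards.

As the kind of energy changes, the 1,3-dioxolan-2-yl member's reaction energy shifts by -12.4 kcal/mol, the oxazol-2-yl member's by -12.7 kcal/mol; the difference between the two changes by 0.3 kcal/mol, from +4.2 kcal/mol to +3.9 kcal/mol.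

For 297 pairs from 203 reactions of the class, one reaction energy shifts by 12.7 kcal/mol and a pair's difference by 0.4 kcal/mol (median sizes); in eight pairs out of ten the difference changes by 0.8 kcal/mol at most; ranking is possible in electronic energy for 148 pairs: in free energy the ranking comes out the same in 126, opposite in none, too close to call in 22; that count includes this pair.

For a pair of the class that was not counted, take the difference as it stands in electronic energy and use that value in free energy: eight pairs out of ten stay within 0.8 kcal/mol; of the 148 ranked pairs the ranking survives in 126; one reaction energy alone shifts by 12.7 kcal/mol in the median, at least double the 0.4 kcal/mol of a difference; the 0.8 kcal/mol reflects how the differences scatter, not how accurate the harmonic treatment is.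

This pair's own difference changes by 0.3 kcal/mol between the two settings, within the rule's 0.8 kcal/mol; in electronic energy as in free energy, the lower reaction energy belongs to the 1,3-dioxolan-2-yl member.

How often such an estimate holds was counted on some computed cases of the class; for further cases it may hold less often.

The electronic reaction energies are better taken from ωB97M-V/def2-TZVP, which on the same geometries gives -58.1 kcal/mol for the 1,3-dioxolan-2-yl member and -54.0 kcal/mol for the oxazol-2-yl member.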